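`[CuH:5]<-1<-2(<-[CH:4](CS(=O)(c3nnc(o3)-c3cc(OC)c(c(OC)c3)OC)=O)=[CH2:3]1)<-[P:1](C)(C)c1ccccc1[P]2(C)C`

What stays the same on both sides of the step is the phosphine chelate on Cu5 and the sulfonyl arm on C4, which ends in an oxadiazole ring carrying a trimethoxyphenyl group. Those groups ride along unchanged while we watch the copper end of the molecule. We put the whole step on the board: `[CuH:5]<-1<-2(<-[CH:4](CS(=O)(c3nnc(o3)-c3cc(OC)c(c(OC)c3)OC)=O)=[CH2:3]1)<-[P:1](C)(C)c1ccccc1[P]2(C)C>>[Cu:5]<-1(<-[P](C)(C)c2c(cccc2)[P:1]1(C)C)[C@@H:4]([CH3:3])CS(=O)(=O)c1oc(-c2cc(c(OC)c(OC)c2)OC)nn1`. Arrows in the drawing mark ligand atoms that lend electrons to the metal, and neighbouring carbons with arrows are held side-on as one unit. With that reading, we look at the left side of the drawing, where copper carries the hydride H5 and the alkene C4-C3. In the starting complex Cu5 carries bis(dimethylphosphino)benzene. What happens here is the shift of a hydride from copper to the end carbon of a bound alkene. In the drawing C3-H5 forms while Cu5-H5 and Cu5-C3 break. That leaves C3 as a methyl group, and C4 as a stereocentre that holds copper, a hydrogen, the methyl group and the sulfonyl arm.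

The drawing leaves some matters open, and we put them to the board as questions. Can copper end up on the other alkene carbon? The direction of addition was set by the drawing and not found by the calculation, and the direction with Cu5 on C3 is not told here. Does the hydride have another target in this molecule, such as the sulfonyl group or the oxadiazole ring? Whether the hydride would take another group of the molecule first was not examined. Which electronic state do we write for these structures? All three points were computed with paired spins, as a singlet. And how far beyond this step does the board reach? Just this one step of the cycle was calculated.

Now we need shapes and energies. The neural network potential OrbMol v2 yielded energies and structures; OrbMol v2 approximates ωB97M-V/def2-TZVPD, and a small network taught at this level on similar steps corrected energies and geometries alike. We start at the bond the hydride leaves. Before the step Cu5-H5 is 1.58 Å, at the transition state 1.59 Å. Now we turn to the carbon that receives it. C3-H5 is 1.73 Å at the transition state and 1.09 Å after the step. Then we follow the hold of copper on that same carbon. Cu5-C3 moves from 2.07 Å through 2.06 Å at the saddle to 2.94 Å. The alkene itself comes next. C4-C3 measures 1.42 Å at the transition state, against 1.38 Å before the step and 1.54 Å after the step. We finish the shapes with the contacts that copper keeps. Cu5-C4 is 2.01 Å after the step. We read the chelate through its phosphorus atom. Cu5-P1 is 2.26 Å both at the saddle point and after the step.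

With the shapes on the board, we write down the energies. The measure is gas-phase electronic energy, from the starting form. The hydride shift asks for a climb of 3.7 kcal/mol to the saddle point. The path was traced from a single starting conformer. We write the other end of the profile beside it. The second minimum sits 24.1 kcal/mol below the first, which leaves a barrier of 27.8 kcal/mol for the way back. We add a last note beside those energies. Zero-point energy is not part of the electronic energies, while a hydrogen moves in this step.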